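`O=[N+]([O-])c1ccc([C:2]#[N+:7][CH2-:8])cc1.c1coc([C:5]#[CH:1])n1`

The forecaster thought of a strongly nucleophilic methylene carbon at C8 on its first look at the structures, though the more nucleophilic end of this dipole is probably C2. Let us put what it looked at on the board: `O=[N+]([O-])c1ccc([C:2]#[N+:7][CH2-:8])cc1.c1coc([C:5]#[CH:1])n1>>O=[N+]([O-])c1ccc([C:2]2=[N:7][CH2:8][C:5](c3ncco3)=[CH:1]2)cc1`. As drawn, from left to right, this step is a 1,3-dipolar cycloaddition of a nitrile ylide to an alkyne. Partner A is `[CH2-:8][N+:7]#[C:2]c1ccc([N+](=O)[O-])cc1`, which bears C2, N7 and C8, and partner B is `[CH:1]#[C:5]c1ncco1`, which bears C1 and C5.

Let us take our time over the drawing before anything else. In partner A the chain runs from C2, which carries the nitro-bearing benzene ring, through N7 to the methylene carbon C8. N7 carries a formal positive charge and C8 a formal negative one. In partner B a triple bond joins C5, which carries the oxazole ring, to the terminal carbon C1, which carries a hydrogen. In the product we find C2-C1 as one new bond and C8-C5 as the other. A ring of five atoms closes in this way: C2, N7, C8, C5 and C1. C2-N7, drawn triple in partner A, is drawn double in the product, and C1-C5 is likewise drawn triple on the left and double on the right.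

Now we follow the reasoning toward a barrier. The forecaster reasoned that this kind of dipole would be among the most reactive, with a high-lying occupied orbital. It argued that the nitro-bearing ring on C2 would temper the nucleophilic character and raise the barrier somewhat. It expected the bending of the linear triple bond to cost energy as well. The forecaster judged that the oxazole ring on C5 would polarise the alkyne and make C5 the more electrophilic carbon, which is probably a mistake, as this ring should make the terminal carbon C1 the more electrophilic one. It inferred a low barrier from the way the two assumed polarities pair up.

The forecaster reasoned from the same polarities toward the geometry. It reasoned that C8 should attack C5, while the supposedly more electrophilic C2 should pair with C1, but this view of C2 is probably mistaken, as the nitrile carbon is usually the nucleophilic end of such an ylide. It concluded that C8-C5 should be the shorter forming distance at the transition state and that C2-C1 should be the longer one. The forecaster expected a strongly exothermic ring closure, and that should place the transition state early with both new bonds still long.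

We turn to the calculation now, and we begin at the saddle point. It carries a single imaginary frequency of 278i cm-1, and the path runs in one stage. The reacting atoms stand there in a ring of five atoms.

Next we want the height of the climb. Unless something else is named, an energy here is an electronic energy at ωB97M-V/def2-TZVP on geometries from B3LYP-D3(BJ)/def2-SVP in the gas phase, and a barrier is counted from the separated molecules. For the climb itself, on the geometries optimised at B3LYP-D3(BJ)/def2-SVP, the saddle point's and those of the minima on both sides, the barrier in electronic energy above the separated molecules in the gas phase comes to 3.7 kcal/mol at M06-2X/def2-TZVP, 3.7 kcal/mol at ωB97X-D/6-311+G(d,p) and 3.4 kcal/mol at ωB97M-V/def2-TZVP. The blind forecast of 9.0 kcal/mol for the barrier in electronic energy above the separated molecules at ωB97M-V/def2-TZVP//B3LYP-D3(BJ)/def2-SVP in the gas phase lies 5.6 kcal/mol over the calculated value. The step as a whole carries a -103.9 kcal/mol reaction energy in electronic energy between the separate, relaxed molecules of the two sides at ωB97M-V/def2-TZVP//B3LYP-D3(BJ)/def2-SVP in the gas phase.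

Let us take the saddle point apart into its two partners and ask what each one pays. The electronic distortion energy of partner A at B3LYP-D3(BJ)/def2-SVP in the gas phase, 7.7 kcal/mol, is larger than that of partner B, 6.1 kcal/mol. Between the two, the calculation has an electronic interaction energy of -13.2 kcal/mol between the two distorted partners at the transition state at B3LYP-D3(BJ)/def2-SVP in the gas phase.

We can also write the frontier orbitals of the two partners side by side on the board. Partner A brings the HOMO of partner A at -6.0 eV at B3LYP-D3(BJ)/def2-SVP and the LUMO of partner A at -2.6 eV at B3LYP-D3(BJ)/def2-SVP. Partner B brings the HOMO of partner B at -6.8 eV at B3LYP-D3(BJ)/def2-SVP and the LUMO of partner B at -1.3 eV at B3LYP-D3(BJ)/def2-SVP. The gap from the HOMO of partner B to the LUMO of partner A at B3LYP-D3(BJ)/def2-SVP, 4.1 eV, is smaller than the gap from the HOMO of partner A to the LUMO of partner B at B3LYP-D3(BJ)/def2-SVP, 4.6 eV.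

Back to the saddle point, and to the forming bond at the terminal carbon. The optimised structure has C2-C1 at 2.44 Å at the transition state. The forecast of 2.60 Å for C2-C1 is 0.16 Å longer than the calculated value. On the oxazole side we read C8-C5 at 2.55 Å. The forecast of 2.22 Å for C8-C5 is 0.33 Å shorter than the calculated value. The guess that C8-C5 would be the shorter forming distance does not hold. For scale we write down C2-C1 at 1.47 Å at the product end of the path and C8-C5 at 1.50 Å.

We can watch the atoms move across the saddle point as well. C2-C1 makes up 35% of the stretching of the two forming bonds in the imaginary mode, and C8-C5 makes up 65% of the stretching of the two forming bonds in the imaginary mode.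

Electrons come next, and they need a definition: the charges are IAO charges and the bond orders are of Wiberg's kind, in the IAO basis, at B3LYP-D3(BJ)/def2-SVP. Charge is the first thing to look at. Partner A has given up 0.13 e of charge at the transition state, and partner B has taken up 0.13 e of charge at the transition state. For the old bonds of the two partners, the saddle point shows a C2-N7 bond order of 2.07 at the transition state, a C1-C5 bond order of 2.57 and a C8-N7 bond order of 1.51.

The remaining question is how far the new bonds have come. The saddle point has a C2-C1 bond order of 0.20 and a C8-C5 bond order of 0.16. C2-C1 has made 17% of its change in bond order, and C8-C5 has made 16% of its change in bond order. The two forming bonds have made 17% of their change in bond order on average. The blind forecast that the transition state would be early holds: the transition state is early.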